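Question: follow the cycloaddition `[CH:2]#[N+:7][NH-:8].CCO[C:9]#[CH:6]>>CCO[c:9]1[cH:2][n:7][nH:8][cH:6]1` along its computed path and say where the barrier top lies, how high it is, and how the two new bonds stand at the points of the path.

Start at the reactant end, with every bond still as drawn. One partner is `[CH:2]#[N+:7][NH-:8]`, a chain of three heavy atoms. Its carbon C2 carries one hydrogen and is drawn with a triple bond to N7. N7 bears the formal positive charge, and the terminal N8, also with one hydrogen, bears the formal negative charge. The other partner is `CCO[C:9]#[CH:6]`, an alkyne. Its carbon C9 holds the ethoxy group through oxygen, and its other alkyne carbon, C6, holds a hydrogen. The product is `CCO[c:9]1[cH:2][n:7][nH:8][cH:6]1`, a ring of five atoms made up of C9, C2, N7, N8 and C6, with the ethoxy group still on C9.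

Comparing the two sides gives the list of changes. C2-C9 forms and N8-C6 forms, so the two ends of the three-atom chain are each joined to one alkyne carbon and the ring closes. C2-N7 and C9-C6 stay in place as links of the ring, each drawn with fewer lines in the product than in the reactants. No atom leaves and no hydrogen moves.

Three things are open. Where on the path is the transition state? How do the two new bonds stand relative to each other there? How high is the barrier?

Two conventions are needed for the numbers: bond orders are Wiberg bond orders in the IAO basis, and energies are given in electronic energy at B3LYP-D3(BJ)/def2-SVP in the gas phase, unless something else is named, and a barrier is counted from the complex of the two partners.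

The place to look at the start of the stretch is the pair of gaps between the partners, from C2 to C9 and from N8 to C6. In the calculation, at 1% of the stretch of the path in which the bonds change the electronic energy at B3LYP-D3(BJ)/def2-SVP in the gas phase is 8.7 kcal/mol above the complex of the two partners, with C2-C9 at 2.52 Å (bond order 0.08), N8-C6 at 2.71 Å (0.06).

Next comes the top of the barrier. On its location, the transition state lies at 18% of the stretch of the path in which the bonds change. Judged by how far the bond changes have come, the transition state is early. Which of the two new bonds has come further at that point? By the computed bond orders, C2-C9 and N8-C6 are about equally far along at the transition state. As for the course of the whole path, along the path the bonds change in one stage.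

Now the height. The path's own level yields a barrier in electronic energy above the complex of the two partners at B3LYP-D3(BJ)/def2-SVP in the gas phase that comes to 11.5 kcal/mol. A single-point energy on the same geometries gives a barrier in electronic energy above the complex of the two partners at ωB97M-V/def2-TZVP//B3LYP-D3(BJ)/def2-SVP in the gas phase that comes to 13.0 kcal/mol.

Beyond the top, each new bond has its own midpoint on the path: C2-C9 is half changed at 40% of the stretch of the path in which the bonds change, and N8-C6 is half changed at 49% of that stretch.

What remains is the product end, where the same two contacts are to be read as links of the closed ring. There, at 99% of the stretch of the path in which the bonds change the electronic energy at B3LYP-D3(BJ)/def2-SVP in the gas phase is 94.2 kcal/mol below the complex of the two partners, with C2-C9 at 1.44 Å (bond order 1.21), N8-C6 at 1.45 Å (1.15).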